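What does this amino amide do when it comes apart into two molecules, and how far does its barrier depend on the calculation?

Start with the drawing: `C=[CH:1][C@@H:3](N)[C:2](=[O:4])[NH2:6]>>N[CH:3]=[C:2]=[O:4].C=[CH:1][NH2:6]`. The reactant, `C=[CH:1][C@@H:3](N)[C:2](=[O:4])[NH2:6]`, is a primary amide. Its carbonyl carbon C2 carries O4 and the amide nitrogen N6, and C2 is joined to C3. C3 is a stereocentre: it bears one hydrogen, an amino group and a vinyl group, attached through C1. C1 carries one hydrogen and a double bond to a terminal methylene group. The class of this step gathers steps that start from one molecule, drawn from two public data sets and recomputed alike, in each of which, as here, a carbon-nitrogen bond forms, a carbon-carbon bond breaks, a carbon-nitrogen bond breaks and a carbon-carbon single bond becomes a double bond. For the class it counts which bonds change and which of them share an atom, nothing else in the molecule; no member has more than 10 non-hydrogen atoms.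

Now put labels on those changes. The new bond is N6-C1, which joins the amide nitrogen to the vinyl carbon. C3-C1 breaks, and the vinyl group parts from the stereocentre. C2-N6 breaks, and the amide nitrogen parts from the carbonyl carbon. C3-C2 rises to a double bond. At the saddle point, four of the five labelled atoms form a ring, and the other labelled atom lies outside it. The two new molecules are aminoketene, `N[CH:3]=[C:2]=[O:4]`, where C2 now has two neighbours, O4 and C3, and vinylamine, `C=[CH:1][NH2:6]`, where C1 now bears N6 as an amino group.

Both barriers are electronic energies in the gas phase, counted from the minimum at the reactant end of the path, on geometries from B3LYP-D3(BJ)/def2-SVP. From B3LYP/def2-SVP to B3LYP-D3(BJ)/def2-SVP this step's barrier goes from 95.8 kcal/mol to 94.9 kcal/mol: by -0.9 kcal/mol. Its class, 419 steps computed alike, has a median of -0.5 kcal/mol for that change, with eight of ten from -1.5 kcal/mol to +0.1 kcal/mol: this step lies inside that span. In the median the class hardly moves, by -0.5 kcal/mol: what matters is the allowance; for a next step computed alike expect the barrier at B3LYP-D3(BJ)/def2-SVP within 1.0 kcal/mol of its barrier at B3LYP/def2-SVP plus the class's median: in the class itself that held for eight of ten or more of the steps. Left as it stands, this step's 95.8 kcal/mol at B3LYP/def2-SVP lies 0.9 kcal/mol from its barrier at B3LYP-D3(BJ)/def2-SVP; the sum with the median, 95.3 kcal/mol, is 0.4 kcal/mol off, within the allowance. This step is itself among the 419 steps counted.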